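Bonds to make and break in `C[c:4]1[n:5][n:3](-c2ccc(Cl)cc2)[c:8](=O)[o:6]1>>C[C:4]#[N+:5][N-:3]c1ccc(Cl)cc1.O=[C:8]=[O:6]`: no pair of atoms gets a bond from scratch, and C4-O6 and N3-C8 break. The step drawn here, read from left to right, is a loss of carbon dioxide from a 1,3,4-oxadiazol-2(3H)-one to a nitrile imine.

The reactant is a single five-membered ring, read round as C4, N5, N3, C8, O6 and back to C4. C4 carries a methyl group and, as drawn, a double bond to N5. N5 carries no substituent; its two neighbours are C4 and N3. N3 carries the para-chlorophenyl group through an aryl carbon and has single bonds to N5 and C8. C8 is the ring's carbonyl carbon, with an unlabelled exocyclic oxygen double-bonded to it and a single bond to O6. O6 bridges C8 and C4. The chlorine sits on the aryl ring, para to the carbon bonded to N3, and is no reacting atom. Neither the methyl group nor the aryl group has a bond that changes.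

Cutting C4-O6 and N3-C8 opens the ring at two places and divides it into two fragments. One fragment holds C8, O6 and the exocyclic oxygen: this is carbon dioxide, `O=[C:8]=[O:6]`, where C8-O6 rises to a double bond and C8 bears two double bonds to oxygen. The other fragment is the open chain `C[C:4]#[N+:5][N-:3]c1ccc(Cl)cc1`: C4 has its methyl group and a triple bond to N5, N5 bears a formal positive charge, and N3 bears a formal negative charge and the aryl group.

Gas phase, electronic energies, barriers from the reactant at its lowest located minimum; the geometries come from B3LYP-D3(BJ)/def2-SVP. This step's barrier reads 53.9 kcal/mol at B3LYP/def2-SVP and 54.1 kcal/mol at B3LYP-D3(BJ)/def2-SVP, a move by +0.2 kcal/mol. Of its class 54 steps are computed alike: for them that move has a median of +0.1 kcal/mol, and eight of ten lie between -0.1 kcal/mol and +0.2 kcal/mol: this step lies at the upper edge of that span. Between B3LYP/def2-SVP and B3LYP-D3(BJ)/def2-SVP the class's median move is small, +0.1 kcal/mol: on a next step of this class computed alike it is the allowance that counts: 0.2 kcal/mol around the barrier at B3LYP/def2-SVP with the median added, as in eight of ten or more of these steps. For this step the sum is 54.0 kcal/mol and the barrier at B3LYP-D3(BJ)/def2-SVP 54.1 kcal/mol: 0.1 kcal/mol apart, within the allowance; with nothing added the two barriers lie 0.2 kcal/mol apart; this step is itself among the 54 steps counted.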